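`C=[C:8](C)[CH:6]=O.N[CH:3]=[CH2:9]`

The ring of atoms in which the bonds change, four atoms at the saddle point, namely C8, C3, C9 and C6, is read from the reaction as drawn: `C=[C:8](C)[CH:6]=O.N[CH:3]=[CH2:9]>>C=[C:8](C)[CH:3](N)[CH2:9][CH:6]=O`. A class here gathers steps in which the same bonds change; in this step two carbon-carbon bonds form, a carbon-carbon bond breaks and a carbon-carbon double bond becomes a single bond; its fellow members are steps that start from two molecules, from a public data set, recomputed here. Membership goes by the changing bonds and by which of them share an atom, not by what else the molecules bear; the largest member has 10 non-hydrogen atoms. Methacrolein, `C=[C:8](C)[CH:6]=O`, is an aldehyde: C6 bears the carbonyl oxygen and one hydrogen and is bonded to C8, and C8 bears a methyl group and a double bond to a methylene end. Vinylamine, `[CH2:9]=[CH:3]N`, has its double bond between C3 and C9: C3 bears the amino group and one hydrogen, and C9 is a methylene end. C8-C3 forms and links the two molecules at the carbon with the methyl group and the carbon with the amino group. C6-C9 forms and links the aldehyde carbon to the methylene end of vinylamine. C8-C6 breaks, and C3-C9 drops to a single bond. In the product, `C=[C:8](C)[CH:3](N)[CH2:9][CH:6]=O`, C3 is a saturated carbon that bears the amino group, one hydrogen, C8 and C9, and C9 is a methylene carbon between C3 and the aldehyde carbon C6. In this class two molecules meet at the saddle point; level, geometries and harmonic frequencies: B3LYP-D3(BJ)/def2-SVP, gas phase; both barriers count from the separated molecules. The zero-point energy is the vibrational energy left at absolute zero; the saddle point's share less the starting point's is added to the electronic barrier. This step's barrier is 46.8 kcal/mol in electronic energy and 48.0 kcal/mol with zero-point energy: a correction of +1.2 kcal/mol. 186 steps of the class are counted: their median correction is +0.9 kcal/mol, and four of five run from +0.1 kcal/mol to +1.5 kcal/mol; this step's correction lies inside that range. With 0.9 kcal/mol added, the electronic barrier met the barrier with zero-point energy within 0.8 kcal/mol in at least four of five counted steps; the same serves for a further step of the class. On this step the rule predicts 47.7 kcal/mol, the calculation finds 48.0 kcal/mol, 0.3 kcal/mol away, inside the margin.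

How often such an estimate holds was counted on some computed cases of the class; for further cases it may hold less often.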